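`C/[CH:3]=[N+:6](/C)[O-:4].CO[CH:7]=[CH2:9]>>CO[C@H:7]1[C@@H:3](C)[N:6](C)[O:4][CH2:9]1`

`CC/[CH:3]=[N+:6](/C)[O-:4].CO[CH:7]=[CH2:9]>>CC[C@H:3]1[N:6](C)[O:4][CH2:9][C@H:7]1OC`

The pair shown is made of two reactions of a single class: each time, from left to right as drawn, a 1,3-dipolar cycloaddition of a nitrone to an alkene.

Both reactions share the alkene partner on the left: C7 carries a methoxy group and is double-bonded to the methylene end C9. They also share the core of the nitrone partner: C3 is double-bonded to N6, and N6 carries a methyl group and O4, with a formal plus on N6 and a formal minus on O4. In the methyl member and the ethyl member alike, the right-hand side is one neutral molecule, a ring of five atoms running C3, N6, O4, C9, C7 and back to C3. That ring has two bonds the left-hand side lacks: C3-C7 forms and O4-C9 forms. C3-N6 drops to a single bond, C7-C9 drops to a single bond, and the two formal charges are gone. The one group changed stands directly on C3, an atom whose bonds change: a methyl group in the methyl member, an ethyl group in the ethyl member. On the left-hand side, C3 is the carbon of the double bond to N6. On the right-hand side, the group stays on C3, now a ring atom bonded to C7 and N6.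

What is compared throughout is the electronic reaction energy in the gas phase; lower means more negative or less positive, and a lower member is named only where the two differ by more than 1.0 kcal/mol; the four numbers rest on the structures optimised at B3LYP-D3(BJ)/def2-SVP; both reaction energies are defined alike: the difference between the separate, relaxed molecules of the two sides, with the left-hand side subtracted.

The methyl member has a reaction energy of -23.3 kcal/mol at B3LYP-D3(BJ)/def2-SVP, the ethyl member one of -22.5 kcal/mol, 0.8 kcal/mol from each other: no lower member is named.

For the reaction energy at B3LYP-D3(BJ)/def2-TZVP the calculation returns -16.4 kcal/mol for the methyl member and -15.1 kcal/mol for the ethyl member, so that the methyl member lies 1.3 kcal/mol lower.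

On paper, the ethyl member's reaction forwards and the methyl member's backwards add up to an exchange, whose energy is the ethyl member's reaction energy less the methyl member's.

The shifts from B3LYP-D3(BJ)/def2-SVP to B3LYP-D3(BJ)/def2-TZVP are +6.9 kcal/mol (the methyl member) and +7.4 kcal/mol (the ethyl member); the difference was +0.8 kcal/mol and becomes +1.3 kcal/mol: a change of 0.5 kcal/mol.

Within the class (542 counted pairs from 654 reactions), this change of level shifts a reaction energy by 7.4 kcal/mol and the difference within a pair by 0.6 kcal/mol, median sizes; in eight pairs out of ten the difference changes by at most 1.2 kcal/mol; 389 pairs can be ranked at B3LYP-D3(BJ)/def2-SVP, and at B3LYP-D3(BJ)/def2-TZVP the ranking is unchanged in 358, reversed in none and lost, as too close, in 31; this pair was itself counted for the class.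

In the case of one more pair from this class, the difference at B3LYP-D3(BJ)/def2-TZVP can be put equal to the one at B3LYP-D3(BJ)/def2-SVP, a rule that is off by 1.2 kcal/mol or less eight times out of ten; the lower member stays the lower in 358 of 389 pairs that can be ranked; one reaction energy alone shifts by 7.4 kcal/mol in the median, at least double the 0.6 kcal/mol of a difference; the accuracy of either level is not what these counts test.

For this pair the rule is off by 0.5 kcal/mol, a miss within the 1.2 kcal/mol that covers eight pairs in ten; no ranking can be given at B3LYP-D3(BJ)/def2-SVP; at B3LYP-D3(BJ)/def2-TZVP the methyl member is the lower.

How often such an estimate holds was counted on some computed cases of the class; for further cases it may hold less often.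

B3LYP-D3(BJ)/def2-TZVP puts the reaction energies too high: on the same geometries ωB97M-V/def2-TZVP gives -27.1 kcal/mol for the methyl member and -26.1 kcal/mol for the ethyl member.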